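Two groups flank the reacting centre of `C[CH2:9][O:3][CH2:7][N:1]=O`. An ethyl group stands on O3 through its methylene carbon C9, and a nitroso group stands on C7 through N1. C7 is itself a methylene carbon, joined to both O3 and N1, so this one carbon separates the oxygen from the nitrogen.

The reaction as drawn is `C[CH2:9][O:3][CH2:7][N:1]=O>>[O:3]=[CH2:7].C[CH2:9][N:1]=O`. C9-O3 breaks and C7-N1 breaks, and the new bond C9-N1 forms. C7-O3 rises to a double bond, so C7 and O3 leave as formaldehyde, `[O:3]=[CH2:7]`, and the ethyl group ends up on the nitroso nitrogen in `C[CH2:9][N:1]=O`. The atoms C9, O3, C7 and N1 form a ring of four atoms at the transition state.

What should a shift like this cost? The ethyl group would have to move from oxygen to nitrogen across that small ring. The forecaster reasoned that C9 would have to interact with O3 and N1 at once, with little orbital overlap. It concluded that the shift would be a poor and costly process.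

In what sequence should the bonds move? The forecaster argued that N1 would be a poor nucleophile, on the mistaken premise that it would already carry a developing double bond to C7, when in fact C7-N1 breaks and the new double bond is C7-O3. On that premise C9-O3 should break ahead of C9-N1, and C9-N1 should form only as the system collapses toward the product.

What shape and position should come of that? The forecaster pictured two stages along one barrier. C7-N1 would go first with C9-O3 weakening, and N1 would then capture the ethyl group. The transition state should be late, with the formaldehyde fragment nearly formed and the ethyl group only loosely attached to nitrogen.

Now to the calculation. Barriers are counted from the minimum at the reactant end of the path; unless something else is named they are given in electronic energy, in the gas phase, at B3LYP-D3(BJ)/def2-SVP. Bond orders are Wiberg bond orders in the IAO basis.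

The place to look first is the ring of four atoms, at the three bonds that form or break. At 25% of the stretch of the path in which the bonds change the electronic energy at B3LYP-D3(BJ)/def2-SVP in the gas phase is 53.8 kcal/mol above the minimum at the reactant end of the path, with C9-N1 at 2.15 Å (bond order 0.34), C9-O3 at 2.05 Å (0.42), C7-N1 at 1.56 Å (0.83).

Where does the transition state lie along this stretch? The transition state comes at 28% of the stretch of the path in which the bonds change. The blind forecast that the transition state would be late does not hold: judged by how far the bond changes have come, the transition state is early.

How high is that saddle point? The calculation gives a barrier of 54.1 kcal/mol in electronic energy above the minimum at the reactant end of the path at B3LYP-D3(BJ)/def2-SVP in the gas phase. Beside it stands a barrier of 61.2 kcal/mol in electronic energy above the minimum at the reactant end of the path at ωB97M-V/def2-TZVP//B3LYP-D3(BJ)/def2-SVP in the gas phase. On the height of the climb, the blind forecast of 50.0 kcal/mol for the barrier in electronic energy above the minimum at the reactant end of the path at B3LYP-D3(BJ)/def2-SVP in the gas phase lies 4.1 kcal/mol under the calculated value.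

Do the bonds change together or one after the other? Along the path C7-N1 lags behind C9-O3, and along the path C9-N1 changes before C7-N1. The forecast that C7-N1 would go first therefore does not hold. The blind forecast that C9-O3 would change before C9-N1 along the path has the numbers leaning in its favour: they put C9-O3 ahead, though not by enough on every measure for a firm call. As for the shape of the path, the forecast that the path would run in two stages does not hold: along the path the bonds change in one stage.

Further on, what becomes of the three bonds? At 98% of the stretch of the path in which the bonds change the electronic energy at B3LYP-D3(BJ)/def2-SVP in the gas phase is 11.1 kcal/mol above the minimum at the reactant end of the path, with C9-N1 at 1.50 Å (bond order 0.96), C9-O3 at 2.83 Å (0.01), C7-N1 at 2.22 Å (0.16). At 98% of that stretch the path is not yet at its end: the energy there lies 5.6 kcal/mol above the minimum at the product end of the path. The step as a whole has a reaction energy of 5.5 kcal/mol in electronic energy between the minima at the two ends of the path at B3LYP-D3(BJ)/def2-SVP in the gas phase.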